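How far does the barrier of `CC[C:10]1=[CH:2][CH:5]=[C:4](C)[CH2:9][S:3](=O)(=O)[CH2:1]1>>CC[C:10](/[CH:2]=[CH:5]\[C:4](C)=[CH2:9])=[CH2:1].O=[S:3]=O` differ from one level of theory to another?

Start with the bonds. Two bonds have to break, C9-S3 and C1-S3, and S3 leaves with its two oxygens as the ring of seven atoms opens. No bond forms between atoms that were apart. Along the carbon chain, C9-C4 rises to a double bond, C5-C2 rises to a double bond and C10-C1 rises to a double bond; C4-C5 drops to a single bond and C2-C10 drops to a single bond.

The step drawn here, read from left to right, is a cheletropic loss of sulfur dioxide from a 2,7-dihydrothiepine 1,1-dioxide to a hexa-1,3,5-triene whose middle double bond is cis along the chain.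

So how high is the saddle point, what does the reaction energy come to, and how far do those numbers differ between levels? The saddle point and the minima on both sides were optimised at B3LYP-D3(BJ)/def2-SVP, and each further level is a single point on those geometries. Here the level is B3LYP-D3(BJ)/def2-SVP in the gas phase, energies are told in electronic energy and a barrier is measured from the reactant at its lowest located minimum, save where something else is named. For this step the calculation gives a barrier of 22.7 kcal/mol above the reactant at its lowest located minimum, in electronic energy at B3LYP-D3(BJ)/def2-SVP in the gas phase. Between the two sides stands a reaction energy that comes to 23.6 kcal/mol between the separate, relaxed molecules of the two sides, in electronic energy at B3LYP-D3(BJ)/def2-SVP in the gas phase.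

What part does the dispersion term play? At B3LYP-D3(BJ)/def2-SVP, in electronic energy, the D3(BJ) dispersion term raises the barrier, counted from the reactant at its lowest located minimum, by 1.8 kcal/mol. Taken off, it leaves the step with a barrier of 20.9 kcal/mol above the reactant at its lowest located minimum, in electronic energy at B3LYP/def2-SVP//B3LYP-D3(BJ)/def2-SVP in the gas phase. The two sides then show a reaction energy that comes to 13.8 kcal/mol between the separate, relaxed molecules of the two sides, in electronic energy at B3LYP/def2-SVP//B3LYP-D3(BJ)/def2-SVP in the gas phase.

What does another functional give on the same basis set, again with a dispersion term? Take PBE0-D3(BJ)/def2-SVP. The step here has a barrier of 31.1 kcal/mol above the reactant at its lowest located minimum, in electronic energy at PBE0-D3(BJ)/def2-SVP//B3LYP-D3(BJ)/def2-SVP in the gas phase. Set against B3LYP-D3(BJ)/def2-SVP, PBE0-D3(BJ)/def2-SVP//B3LYP-D3(BJ)/def2-SVP raises the barrier, counted from the reactant at its lowest located minimum, by 8.4 kcal/mol; both barriers are in electronic energy in the gas phase. Its two sides show a reaction energy that comes to 34.6 kcal/mol between the separate, relaxed molecules of the two sides, in electronic energy at PBE0-D3(BJ)/def2-SVP//B3LYP-D3(BJ)/def2-SVP in the gas phase.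

Two levels share a second basis set, and we take them one after the other. What does M06-2X/6-311+G(d,p) give? The step there comes out with a barrier of 32.4 kcal/mol above the reactant at its lowest located minimum, in electronic energy at M06-2X/6-311+G(d,p)//B3LYP-D3(BJ)/def2-SVP in the gas phase. Set against B3LYP-D3(BJ)/def2-SVP, M06-2X/6-311+G(d,p)//B3LYP-D3(BJ)/def2-SVP raises the barrier, counted from the reactant at its lowest located minimum, by 9.7 kcal/mol; both barriers are in electronic energy in the gas phase. For the two sides we read a reaction energy that comes to 26.8 kcal/mol between the separate, relaxed molecules of the two sides, in electronic energy at M06-2X/6-311+G(d,p)//B3LYP-D3(BJ)/def2-SVP in the gas phase.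

And its neighbour, ωB97X-D/6-311+G(d,p)? This one assigns the step a barrier of 32.6 kcal/mol above the reactant at its lowest located minimum, in electronic energy at ωB97X-D/6-311+G(d,p)//B3LYP-D3(BJ)/def2-SVP in the gas phase. Set against B3LYP-D3(BJ)/def2-SVP, ωB97X-D/6-311+G(d,p)//B3LYP-D3(BJ)/def2-SVP raises the barrier, counted from the reactant at its lowest located minimum, by 9.9 kcal/mol; both barriers are in electronic energy in the gas phase. Its two sides show a reaction energy that comes to 24.4 kcal/mol between the separate, relaxed molecules of the two sides, in electronic energy at ωB97X-D/6-311+G(d,p)//B3LYP-D3(BJ)/def2-SVP in the gas phase.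

One level remains, on a third basis set: ωB97M-V/def2-TZVP. The step has a barrier of 38.8 kcal/mol above the reactant at its lowest located minimum, in electronic energy at ωB97M-V/def2-TZVP//B3LYP-D3(BJ)/def2-SVP in the gas phase. For the two sides we read a reaction energy that comes to 28.7 kcal/mol between the separate, relaxed molecules of the two sides, in electronic energy at ωB97M-V/def2-TZVP//B3LYP-D3(BJ)/def2-SVP in the gas phase. Set against B3LYP-D3(BJ)/def2-SVP, ωB97M-V/def2-TZVP//B3LYP-D3(BJ)/def2-SVP raises the barrier, counted from the reactant at its lowest located minimum, by 16.1 kcal/mol; both barriers are in electronic energy in the gas phase.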